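Start with the drawing of `C[C@]1(C2CC2)C[C@H:5]2[N:6]=[CH:7][C@@H:4]1[N:9]=[N:1]2` and look at the two carbons that carry hydrogen at the ring junctions. C4 is bonded to N9, to C7 and to a quaternary carbon bearing a methyl group and a cyclopropyl group. C5 is bonded to N1, to N6 and to a methylene group, and that methylene links back to the same quaternary carbon. Three two-atom bridges therefore join C4 and C5: N9 with N1, C7 with N6, and the quaternary carbon with the methylene. Any two of these bridges make a six-membered ring with C4 and C5.

As drawn, from left to right, this step is a retro-Diels-Alder loss of dinitrogen from the bicyclic adduct of an azine and an alkene.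

Two bonds must break, C4-N9 and N1-C5, and N9-N1 rises to the triple bond of the departing `N#N`. The ring that remains is `C[C@@]1(C2CC2)[CH:4]=[CH:7][N:6]=[CH:5]C1`. In it, C4-C7 rises to a double bond, C5-N6 rises to a double bond, and N6-C7 drops to a single bond. The methyl and cyclopropyl groups stay on their quaternary carbon, next to C4.

The saddle point and the minima on both sides were optimised at B3LYP-D3(BJ)/def2-SVP, and every other level here is a single point on those geometries. The questions for this cage are plain. How high is the climb to the saddle point? What energy separates the cage from its two products? How far do those numbers differ from level to level?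

Barriers are counted from the reactant at its lowest located minimum; unless something else is named they are given in electronic energy, in the gas phase, at B3LYP-D3(BJ)/def2-SVP. The calculation puts the climb at a barrier of 9.4 kcal/mol in electronic energy above the reactant at its lowest located minimum at B3LYP-D3(BJ)/def2-SVP in the gas phase. For the whole step it gives a -31.0 kcal/mol reaction energy in electronic energy between the separate, relaxed molecules of the two sides at B3LYP-D3(BJ)/def2-SVP in the gas phase.

Now to the single points. The climb comes out as a barrier of 11.9 kcal/mol in electronic energy above the reactant at its lowest located minimum at M06-2X/def2-TZVP//B3LYP-D3(BJ)/def2-SVP in the gas phase. The whole step carries a -36.1 kcal/mol reaction energy in electronic energy between the separate, relaxed molecules of the two sides at M06-2X/def2-TZVP//B3LYP-D3(BJ)/def2-SVP in the gas phase. In electronic energy in the gas phase, the change from B3LYP-D3(BJ)/def2-SVP to M06-2X/def2-TZVP//B3LYP-D3(BJ)/def2-SVP raises the barrier, counted from the reactant at its lowest located minimum, by 2.4 kcal/mol.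

One single point remains. It yields a barrier of 14.6 kcal/mol in electronic energy above the reactant at its lowest located minimum at ωB97X-D/def2-SVP//B3LYP-D3(BJ)/def2-SVP in the gas phase. For the whole step, the computed result is a -29.3 kcal/mol reaction energy in electronic energy between the separate, relaxed molecules of the two sides at ωB97X-D/def2-SVP//B3LYP-D3(BJ)/def2-SVP in the gas phase. In electronic energy in the gas phase, the change from B3LYP-D3(BJ)/def2-SVP to ωB97X-D/def2-SVP//B3LYP-D3(BJ)/def2-SVP raises the barrier, counted from the reactant at its lowest located minimum, by 5.1 kcal/mol.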